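What can be read off the drawing alone? The diazo compound `C[C:3](C)=[N+:4]=[N-:7]` carries two methyl groups on C3, and its chain runs from C3 through N4 to the terminal N7, which bears no substituent. The alkyne `CC(=O)N(C)C[C:8]#[CH:2]` has two unlike ends: C2 carries one hydrogen, while C8 carries a methylene group leading on to the amide nitrogen. Each molecule offers two ends to the other, and they can meet in two ways.

In one way the substituted alkyne carbon ends up bonded to nitrogen: `C[C:3](C)=[N+:4]=[N-:7].CC(=O)N(C)C[C:8]#[CH:2]>>CC(=O)N(C)C[C:8]1=[CH:2][C:3](C)(C)[N:4]=[N:7]1`. Here C3-C2 forms and N7-C8 forms, and this is the substituted carbon at nitrogen path. In the other way it ends up bonded to the diazo carbon: `C[C:3](C)=[N+:4]=[N-:7].CC(=O)N(C)C[C:8]#[CH:2]>>CC(=O)N(C)C[C:8]1=[CH:2][N:7]=[N:4][C:3]1(C)C`. Here C3-C8 forms and N7-C2 forms, and this is the substituted carbon at carbon path. Each product holds a ring of five atoms, with C3 carrying both methyl groups and two ring bonds. On either path C3-N4 drops to a single bond and C2-C8 drops from a triple to a double bond.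

What could be argued from these structures before any energy is known? The forecaster reasoned that the two methyl groups would raise the frontier occupied orbital on C3. It reasoned that N7 would be the electrophilic end. The forecaster judged that the amide arm would perturb the alkyne only weakly and that the unoccupied orbital of the alkyne would be polarised toward C2. The best orbital match should therefore join C3 to C2 and N7 to C8. The forecaster argued that the methyl groups on C3 would press against the arm on C8 if those two atoms bonded. It expected the small N7 to sit beside C8 with ease. The forecaster expected that the substituted carbon at nitrogen path would have the lower barrier.

Unless the sentence names something else, read every energy as electronic energy at ωB97M-V/def2-TZVP on geometries from B3LYP-D3(BJ)/def2-SVP in the gas phase and every barrier as measured from the separated molecules. On the two barriers, the blind forecast that the substituted carbon at nitrogen path would have the lower barrier does not hold: the barrier in electronic energy above the separated molecules at ωB97M-V/def2-TZVP//B3LYP-D3(BJ)/def2-SVP in the gas phase on the substituted carbon at nitrogen path, 9.7 kcal/mol, and that on the substituted carbon at carbon path, 10.4 kcal/mol, are about the same.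

How wide is that gap, exactly? The barrier in electronic energy above the separated molecules at ωB97M-V/def2-TZVP//B3LYP-D3(BJ)/def2-SVP in the gas phase of the substituted carbon at carbon path and that of the substituted carbon at nitrogen path lie 0.7 kcal/mol apart, which counts as about the same. What may be said of the fork at this point? The substituted carbon at nitrogen path and the substituted carbon at carbon path lie too close to name a winner.

The next thing to ask about is the transition states themselves, where the reacting atoms form a ring of five atoms on both paths. Any talk of progress needs a definition: bond orders are Wiberg bond orders in the IAO basis and charges are IAO charges, at B3LYP-D3(BJ)/def2-SVP. Where along the reaction do the two saddle points stand? The transition state is early in both paths. And how far has each path come at that point? The two paths are about the same in the mean share of their change in bond order that the two forming bonds have made, the charge on C3 and the charge on N7, all at the transition state.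

That leaves the balance between the two forming bonds on each path. The synchronicity at the transition state of the substituted carbon at carbon path, 0.92, is larger than that at the transition state of the substituted carbon at nitrogen path, 0.83. For the substituted carbon at carbon path the two new bonds can also be named directly: C3-C8 and N7-C2 are about equally far along at the transition state of the substituted carbon at carbon path.

What do the alkyne carbons carry at these points? The calculation places -0.26 e on C2 at the transition state of the substituted carbon at nitrogen path and -0.08 e on C8. The other path shows -0.25 e on C2 at the transition state of the substituted carbon at carbon path and -0.10 e on C8.

What about the two ends of the reaction, once the rings are closed? The reaction energy in electronic energy between the separate, relaxed molecules of the two sides at ωB97M-V/def2-TZVP//B3LYP-D3(BJ)/def2-SVP in the gas phase on the substituted carbon at nitrogen path, -62.8 kcal/mol, and that on the substituted carbon at carbon path, -63.1 kcal/mol, are about the same.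

One further check on the barriers remains: the barrier in electronic energy above the separated molecules at B3LYP-D3(BJ)/def2-SVP in the gas phase on the substituted carbon at nitrogen path, 7.0 kcal/mol, and that on the substituted carbon at carbon path, 6.7 kcal/mol, are about the same.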